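How far along its path does the saddle point of this step lie, and is that ordinary for steps of its class?

Let us start at the reactant end of the path, before any bond has started to change. The molecule there stands on the left of this reaction: `C/[N:9]=[CH:6]/[O:2][c:7]1ccc(Cl)cn1>>C[N:9]([CH:6]=[O:2])[c:7]1ccc(Cl)cn1`. The step drawn here, read from left to right, is a Chapman rearrangement.

Read the reactant along its chain of labelled atoms. A methyl group is bonded to N9, and N9 is joined by a double bond to C6. C6 bears one hydrogen and a single bond to O2. O2 has two neighbours, C6 and C7, and C7 belongs to a pyridine ring. That ring has six members, five carbons and one nitrogen, and the drawing shows no formal charge anywhere in the molecule.

Now look at what surrounds C7. Its three neighbours are O2, the ring nitrogen and a ring carbon bearing hydrogen. Walk round the ring from C7, away from the ring nitrogen. You pass two carbons that bear hydrogen and reach the carbon that bears the chlorine. One further carbon with a hydrogen leads back to the ring nitrogen. Neither ring neighbour of C7 carries a substituent.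

Next, turn to the right-hand side and compare the connections. N9 now has three carbon neighbours: the carbon of its methyl group, C6 and C7. C6 still bears its hydrogen and is now joined to O2 by a double bond, which makes it a formyl group on N9. The product is an amide, and the chlorine-bearing pyridine ring is attached through C7 to the amide nitrogen.

Four bonds are involved, all among the same four atoms. C7-N9 forms, and this is the new bond to the ring. C7-O2 breaks, so O2 is lost from the ring carbon. In the same step, O2-C6 rises to a double bond and C6-N9 drops to a single bond. The methyl group on N9, the hydrogen on C6 and the chlorine on the ring stay attached where they were.

A bond's progress is the share made of its change in Wiberg bond order from end to end of the path; the energies, electronic, in the gas phase, at B3LYP-D3(BJ)/def2-SVP, count from the minimum at the reactant end of the path. 38.8 kcal/mol is the barrier, -25.1 kcal/mol the reaction energy. At the saddle point C7-N9 measures 1.84 Å (bond order 0.49) and C7-O2 measures 1.71 Å (bond order 0.54). At the saddle point the two forming and breaking bonds have come 45% of their way on the mean; its class, 111 steps computed alike, has a median of 46%, with eight of ten from 45% to 47%: this step lies at the lower edge of that span, within a point of its end. Cut in two at their median reaction energy, -18.7 kcal/mol, these steps stand so: the more downhill half has its saddle points at a median of 46%, the other half at 46%: within a point of each other: in this class the two halves do not part; this step is of the more downhill half. Beside two other classes computed alike, from the most downhill on, each with its median reaction energy and the median of how far the bonds have come at its saddle points: 133 steps of the kind a reduction of a carbonyl group by a borane (hydride from boron to carbon): -41.1 kcal/mol, 31%; this step's own class, 111 steps: -18.7 kcal/mol, 46%; 108 steps of the kind a retro-Diels-Alder loss of an alkene from a bicyclooctadiene to an arene: -5.2 kcal/mol, 51%. Within one point of the median of this step's class: there lie eight of ten or more of its steps, and so much a next step of the class has to allow for.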